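Which bonds change in the step `CC[C:6]1=[CH:8][CH:3]=[CH:1][C@@H:5]1[SiH:4](C)C>>CC[C:6]1=[CH:5][C@@H:1]([SiH:4](C)C)[CH:3]=[CH:8]1`, how high is its barrier, and how does the path run from one end to the other?

As drawn, the dimethylsilyl group, with Si4 as its silicon, sits on C5, the one saturated ring carbon. C5 has two ring neighbours: C1, which bears a hydrogen, and C6, which bears the ethyl group. The reactant is a five-membered carbon ring. Its double bonds are C8-C6 and C1-C3. In the product the silicon stands on C1, and the ethyl group still stands on C6. So Si4-C1 forms and Si4-C5 breaks. C5-C6 rises to a double bond, C3-C8 rises to a double bond, C1-C3 drops to a single bond and C8-C6 drops to a single bond.

The step drawn here, read from left to right, is a [1,5]-sigmatropic shift of a silyl group around a cyclopentadiene ring.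

From the structures alone one would expect a transition state with the silicon bridging C1 and C5. The forecaster pictured the two bonds to silicon as roughly equal in length there. The forecaster reasoned that silicon would bridge two carbons comfortably and tolerate partial bonding, so the barrier should be low. The forecaster argued that the step should be close to thermoneutral. A step of that kind should have a central transition state, and the new silicon-carbon bond should form in step with the old one breaking. The path should run as a single smooth stage through one transition state, with no intermediate along the way.

Now to the calculation. Here energies are given in electronic energy at B3LYP-D3(BJ)/def2-SVP in the gas phase, unless something else is named, and a barrier is counted from the minimum at the reactant end of the path. Throughout, the charges are IAO charges and the bond orders are of Wiberg's kind, in the IAO basis.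

The bonds to watch are Si4-C1 and Si4-C5. 3% into the stretch of the path in which the bonds change, the electronic energy at B3LYP-D3(BJ)/def2-SVP in the gas phase stands at 4.3 kcal/mol above the minimum at the reactant end of the path; Si4-C1 is 2.57 Å long (bond order 0.07), Si4-C5 is 1.96 Å long (0.74).

Next come the midpoints of the two bonds to silicon. Si4-C1 is half changed at 46% of the stretch of the path in which the bonds change, and Si4-C5 is half changed at 45% of that stretch. As to the sequence, the blind forecast that the two bonds would change together along the path is left without a verdict here.

Where does the transition state lie? The transition state lies at 47% of the stretch of the path in which the bonds change. The blind forecast that the transition state would be central holds: judged by how far the bond changes have come, the transition state is central.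

How high does the energy stand there? The calculation gives a 14.5 kcal/mol barrier in electronic energy above the minimum at the reactant end of the path at B3LYP-D3(BJ)/def2-SVP in the gas phase. Beside it stands a 13.2 kcal/mol barrier in electronic energy above the minimum at the reactant end of the path at ωB97M-V/def2-TZVP//B3LYP-D3(BJ)/def2-SVP in the gas phase. For the barrier itself, the blind forecast of 13.0 kcal/mol for the barrier in electronic energy above the minimum at the reactant end of the path at B3LYP-D3(BJ)/def2-SVP in the gas phase was 1.5 kcal/mol too low, which counts as a hit.

Near the close of the stretch, the atoms to look at are again Si4, C1 and C5. 97% into the stretch of the path in which the bonds change, the electronic energy at B3LYP-D3(BJ)/def2-SVP in the gas phase stands at 5.7 kcal/mol above the minimum at the reactant end of the path; Si4-C1 is 1.97 Å long (bond order 0.73), Si4-C5 is 2.60 Å long (0.07). At 97% of that stretch the path is not yet at its end: the energy there lies 6.0 kcal/mol above the minimum at the product end of the path. The step has a reaction energy of -0.3 kcal/mol in electronic energy between the minima at the two ends of the path at B3LYP-D3(BJ)/def2-SVP in the gas phase. The blind forecast that the path would run in one stage holds: along the path the bonds change in one stage.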